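Take the labels in `C[N:4](C)[C@:3]1(CC2CCC2)[N:2]=[N:5]1>>C[N:4](C)[C:3]CC1CCC1.[N:2]#[N:5]`: C3-N2 and C3-N5 have to break, and the drawing holds no new bond to make between atoms that were apart. N2-N5 goes from the double bond of the ring to the triple bond of the molecule that leaves.

The reactant `C[N:4](C)[C:3]1(CC2CCC2)[N:2]=[N:5]1` carries a three-membered ring of one carbon and two nitrogens. That ring carbon also bears a dimethylamino group and a methylene that leads on to a cyclobutane ring. Both groups stay on C3 in `CN(C)[C]CC1CCC1`, and `[N:2]#[N:5]` holds N2 and N5. As drawn, from left to right, this step is a loss of dinitrogen from a diazirine to a carbene.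

The structures settle which bonds change; they leave the energy open. How high is the barrier of this step? Unless something else is named, an energy here is an electronic energy at ωB97M-V/def2-TZVP on geometries from B3LYP-D3(BJ)/def2-SVP in the gas phase, and a barrier is counted from the reactant at its lowest located minimum. On that footing the calculation arrives at a barrier in electronic energy above the reactant at its lowest located minimum at ωB97M-V/def2-TZVP//B3LYP-D3(BJ)/def2-SVP in the gas phase that comes to 19.6 kcal/mol.

Does the count depend on where it starts? The minimum at the reactant end of the path is a starting point of its own. Counting from it, the computed climb is a barrier in electronic energy above the minimum at the reactant end of the path at ωB97M-V/def2-TZVP//B3LYP-D3(BJ)/def2-SVP in the gas phase that comes to 19.7 kcal/mol.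

What becomes of the barrier when the structures stay and the method for the energy is exchanged? Keeping the structures of the saddle point and of the minima on both sides as B3LYP-D3(BJ)/def2-SVP gave them, the barrier in electronic energy above the reactant at its lowest located minimum in the gas phase is 17.2 kcal/mol at B3LYP-D3(BJ)/def2-SVP, 15.8 kcal/mol at B3LYP-D3(BJ)/6-31G(d), 13.5 kcal/mol at B3LYP-D3(BJ)/def2-TZVP, 18.6 kcal/mol at PBE0-D3(BJ)/def2-TZVP and 19.6 kcal/mol at ωB97M-V/def2-TZVP.

How large is each shift against the level that supplied the geometries? Taking that level as the reference, going from B3LYP-D3(BJ)/def2-SVP to B3LYP-D3(BJ)/6-31G(d)//B3LYP-D3(BJ)/def2-SVP, in electronic energy in the gas phase, lowers the barrier, counted from the reactant at its lowest located minimum, by 1.4 kcal/mol. In the second comparison, going from B3LYP-D3(BJ)/def2-SVP to B3LYP-D3(BJ)/def2-TZVP//B3LYP-D3(BJ)/def2-SVP, in electronic energy in the gas phase, lowers the barrier, counted from the reactant at its lowest located minimum, by 3.7 kcal/mol. Last in the row, going from B3LYP-D3(BJ)/def2-SVP to PBE0-D3(BJ)/def2-TZVP//B3LYP-D3(BJ)/def2-SVP, in electronic energy in the gas phase, raises the barrier, counted from the reactant at its lowest located minimum, by 1.4 kcal/mol.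

Where does the step lead, with `CN(C)[C]CC1CCC1` and `N#N` as its products? The step shows a -16.5 kcal/mol reaction energy in electronic energy between the minima at the two ends of the path at B3LYP-D3(BJ)/def2-SVP in the gas phase. It also shows a -21.6 kcal/mol reaction energy in electronic energy between the minima at the two ends of the path at ωB97M-V/def2-TZVP//B3LYP-D3(BJ)/def2-SVP in the gas phase.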